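Take `CC(=O)O[C@:2]1(C)[CH2:9][CH:7]=[N:6]1` and its formyl partner `C[C@@:2]1(C=O)[CH2:9][CH:7]=[N:6]1`: how far does the group on C2 shift the barrier of the ring opening?

The acetoxy member opens as `CC(=O)O[C@:2]1(C)[CH2:9][CH:7]=[N:6]1>>CC(=O)O/[C:2](C)=[N:6]/[CH:7]=[CH2:9]`, the formyl member as `C[C@@:2]1(C=O)[CH2:9][CH:7]=[N:6]1>>C/[C:2](C=O)=[N:6]\[CH:7]=[CH2:9]`. Each reactant is a four-membered ring with a methyl group and one further group on the same ring carbon. That carbon is C2, and the further group is the one change between the members: an acetoxy group, joined to C2 through oxygen, or a formyl group, joined to C2 through carbon. C9-C2 breaks. N6-C2 rises to a double bond, C9-C7 rises to a double bond, and C7-N6 drops to a single bond, in the same step. The changed group sits directly on an atom that loses a bond.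

How high is the barrier in each member? What charge sits on each end of the breaking bond at the transition state? And where does each step end?

The level is ωB97M-V/def2-TZVP//B3LYP-D3(BJ)/def2-SVP in the gas phase, the energies are given in electronic energy and a barrier is counted from the reactant at its lowest located minimum, unless something else is named. Across the pair, from the acetoxy member to the formyl member the barrier in electronic energy above the reactant at its lowest located minimum at ωB97M-V/def2-TZVP//B3LYP-D3(BJ)/def2-SVP in the gas phase goes up by 6.0 kcal/mol, from 33.3 kcal/mol to 39.3 kcal/mol.

Now the two transition states. The transition state is central in both members. In the formyl member the shape is s-trans: the carbonyl group on C2 has its oxygen on the side of its bond to C2 away from the forming double bond N6-C2. The charges are IAO charges and the bond orders are of Wiberg's kind, in the IAO basis, at B3LYP-D3(BJ)/def2-SVP. The atom to ask about next is C2, the carrier of the changed group and one end of the breaking bond. There, the charge on C2 at the transition state of the formyl member, 0.14 e, is more negative than that at the transition state of the acetoxy member, 0.35 e. The other end of that bond is C9, the carbon that goes on to carry the new double bond to C7. On this atom, the charge on C9 at the transition state of the acetoxy member, -0.38 e, is more negative than that at the transition state of the formyl member, -0.33 e.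

What of the end of the step? The ring is gone in both products, `[CH2:9]=[CH:7]/[N:6]=[C:2](\C)OC(C)=O` and `[CH2:9]=[CH:7]/[N:6]=[C:2](\C)C=O`, each an open chain with N6 between C2 and C7. The reaction energy in electronic energy between the reactant and the product, each at its lowest located minimum at ωB97M-V/def2-TZVP//B3LYP-D3(BJ)/def2-SVP in the gas phase for the formyl member, -6.7 kcal/mol, is lower than that for the acetoxy member, -4.7 kcal/mol. For a second reading of the two barriers, the barrier in electronic energy above the reactant at its lowest located minimum at B3LYP-D3(BJ)/def2-SVP in the gas phase for the acetoxy member, 28.8 kcal/mol, is lower than that for the formyl member, 34.3 kcal/mol.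

And the charge on C9 at the transition state, how does it stand beside the barrier?

In this pair the lower barrier in electronic energy above the reactant at its lowest located minimum at ωB97M-V/def2-TZVP//B3LYP-D3(BJ)/def2-SVP in the gas phase goes with the more negative charge on C9 at the transition state.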